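Two bonds are at stake in the reaction `C[C:3](=[O:4])/[C:2]([N+](=O)[O-])=[C:8](/C)[CH3:5]>>C/[C:3]([OH:4])=[C:2](\[N+](=O)[O-])[C:8](C)=[CH2:5]`: H5-O4 forms, and H5-C5 breaks. The step drawn here, read from left to right, is a [1,5] sigmatropic shift of hydrogen from a methyl group, cis to the carbonyl group, to the oxygen of an enone or enal, giving a dienol. In the reactant, C8 carries the methyl carbon C5 and a second methyl group, and it is double-bonded to C2. C2 bears the nitro group and the carbonyl carbon C3, and O4 is the carbonyl oxygen on C3. H5 therefore has to pass from C5 to O4, at the two ends of the chain C5, C8, C2, C3, O4. The drawing also demands a reorganisation along that chain: C5-C8 rises to a double bond and C2-C3 rises to a double bond, while C8-C2 drops to a single bond and C3-O4 drops to a single bond.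

Three questions stay open. How high is the saddle point between these two structures? How much does that number depend on the level used for the energy and on the medium around the molecule? And where does the path end, relative to its start?

The word barrier needs a definition here, since one saddle point can be quoted as several correct numbers. In what comes, energies are given in electronic energy at ωB97M-V/def2-TZVP//B3LYP-D3(BJ)/def2-SVP in the gas phase and a barrier is counted from the reactant at its lowest located minimum, unless something else is named. The passage of H5 from C5 to O4 faces a 28.6 kcal/mol barrier above the reactant at its lowest located minimum, in electronic energy at ωB97M-V/def2-TZVP//B3LYP-D3(BJ)/def2-SVP in the gas phase.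

The structures can now stay fixed while the energy evaluation changes. On the geometries optimised at B3LYP-D3(BJ)/def2-SVP, the saddle point's and those of the minima on both sides, the barrier in electronic energy above the reactant at its lowest located minimum in the gas phase comes to 24.2 kcal/mol at B3LYP-D3(BJ)/def2-SVP, 28.5 kcal/mol at M06-2X/6-311+G(d,p), 22.5 kcal/mol at PBE0-D3(BJ)/def2-SVP and 28.6 kcal/mol at ωB97M-V/def2-TZVP. How far do two of these values stand from the one belonging to the geometries themselves? With B3LYP-D3(BJ)/def2-SVP as the reference, M06-2X/6-311+G(d,p)//B3LYP-D3(BJ)/def2-SVP gives a barrier, counted from the reactant at its lowest located minimum, that is 4.3 kcal/mol higher, in electronic energy in the gas phase. A second shift belongs beside it: with B3LYP-D3(BJ)/def2-SVP as the reference, PBE0-D3(BJ)/def2-SVP//B3LYP-D3(BJ)/def2-SVP gives a barrier, counted from the reactant at its lowest located minimum, that is 1.7 kcal/mol lower, in electronic energy in the gas phase.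

The surrounding medium is the last variation, with two continuum treatments for each of two solvents. Going from the gas phase to a conductor-like polarizable continuum model of toluene at B3LYP-D3(BJ)/def2-SVP, in electronic energy, moves the barrier, counted from the reactant at its lowest located minimum, by 0.2 kcal/mol: the two values count as about the same, and going from the gas phase to the SMD (solvation model based on density) continuum model of toluene at B3LYP-D3(BJ)/def2-SVP, in electronic energy, moves the barrier, counted from the reactant at its lowest located minimum, by 0.7 kcal/mol: the two values count as about the same. The same comparison is repeated for the second solvent. Going from the gas phase to a conductor-like polarizable continuum model of acetonitrile at B3LYP-D3(BJ)/def2-SVP, in electronic energy, moves the barrier, counted from the reactant at its lowest located minimum, by 0.4 kcal/mol: the two values count as about the same, and going from the gas phase to the SMD (solvation model based on density) continuum model of acetonitrile at B3LYP-D3(BJ)/def2-SVP, in electronic energy, moves the barrier, counted from the reactant at its lowest located minimum, by 0.8 kcal/mol: the two values count as about the same.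

What remains is the end of the path, the dienol set against the reactant. The step shows a 6.8 kcal/mol reaction energy between the minima at the two ends of the path, in electronic energy at B3LYP-D3(BJ)/def2-SVP in the gas phase. It also shows a 6.9 kcal/mol reaction energy between the minima at the two ends of the path, in electronic energy at ωB97M-V/def2-TZVP//B3LYP-D3(BJ)/def2-SVP in the gas phase.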